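`CC(C)[C:1]#[N+:9][O-:3].CO[C:7]#[CH:2]>>CO[c:7]1[c:1](C(C)C)[n:9][o:3][cH:2]1`

`Fc1cccc([C:1]#[N+:9][O-:3])c1.CO[C:7]#[CH:2]>>CO[c:7]1[c:1](-c2cccc(F)c2)[n:9][o:3][cH:2]1`

As drawn, from left to right, either reaction is a 1,3-dipolar cycloaddition of a nitrile oxide to an alkyne.

Both reactions share the alkyne partner, methoxyethyne, in which C7 carries the methoxy group and C2 carries a hydrogen. Both nitrile oxides share the atoms C1, N9 and O3, with C1 triply bonded to N9, a formal positive charge on N9 and a formal negative charge on O3. In the isopropyl member and the 3-fluorophenyl member alike, two bonds form: C1-C7 and O3-C2. No bond breaks as drawn. The triple bonds C1-N9 and C7-C2 remain as bonds of the new ring, which has five atoms, in the sequence C1, N9, O3, C2, C7. The product carries no formal charges. The one group that differs stands on C1, an atom that gains a bond. In the isopropyl member, C1 is bonded to the central carbon of an isopropyl group. In the 3-fluorophenyl member, C1 is bonded to a benzene ring whose fluorine stands meta to the ring carbon attached to C1. Each product is an isoxazole that keeps the methoxy group on C7, the hydrogen on C2 and the group of its member on C1.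

Which barrier is the lower is said only for gaps over 1.0 kcal/mol; all barriers here are electronic energies in the gas phase; both levels are asked on one set of geometries, optimised at B3LYP-D3(BJ)/def2-SVP; the two barriers have one kind of zero: the separated molecules. The isopropyl member's barrier stands at 15.6 kcal/mol and the 3-fluorophenyl member's at 16.9 kcal/mol at B3LYP/def2-SVP; between the two lies a gap of 1.3 kcal/mol, the isopropyl member being the lower. At B3LYP-D3(BJ)/def2-SVP the barrier is 9.8 kcal/mol for the isopropyl member and 11.1 kcal/mol for the 3-fluorophenyl member: the isopropyl member has the lower one, by 1.3 kcal/mol. Between B3LYP/def2-SVP and B3LYP-D3(BJ)/def2-SVP the two barriers move by -5.8 kcal/mol (the isopropyl member) and -5.8 kcal/mol (the 3-fluorophenyl member): taken as the 3-fluorophenyl member's barrier less the isopropyl member's, the gap is +1.3 kcal/mol before the change and after, no move to the tenth. Across 101 counted pairs of 82 reactions in this class, the same change of level moves a barrier by 6.1 kcal/mol in the median and a pair's gap by 0.5 kcal/mol, sizes without sign; eight of ten gaps move by 1.0 kcal/mol or less; the order that is called at B3LYP/def2-SVP, in 51 pairs, stands at B3LYP-D3(BJ)/def2-SVP in 40, is turned round in none and is too close to call in 11; the count holds this pair too. When a further pair of the class is taken up, the gap at B3LYP/def2-SVP stands for the gap at B3LYP-D3(BJ)/def2-SVP, give or take 1.0 kcal/mol in eight cases of ten; the barriers themselves move at least twice as far: 6.1 kcal/mol in the median against 0.5 kcal/mol; these numbers leave aside how near either level comes to the truth. Here the gap moves by 0.0 kcal/mol and so lies within the 1.0 kcal/mol that eight of ten keep; the pair's order holds: the isopropyl member has the lower barrier at B3LYP/def2-SVP and at B3LYP-D3(BJ)/def2-SVP.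

How often such an estimate holds was counted on some computed cases of the class; for further cases it may hold less often.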